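Where on its path from reactant to products does the saddle point of this step lie, and where does that place stand among the steps of its class?

The groups on and next to the reacting atoms can be read off the reaction as drawn: `O=[c:4]1[o:2][c:1](-c2cccc(-c3ccccc3)c2)[n:5][s:8]1>>O=[C:4]=[O:2].c1ccc(-c2cccc([C:1]#[N+:5][S-:8])c2)cc1`. C1 carries an aryl group, a phenyl ring that bears a second phenyl ring at its meta position. C4 carries a carbonyl oxygen outside the ring, an atom without a label. O2 stands between C1 and C4 and bears no further group. N5 and S8 bear no substituent either: N5 is bonded to C1 and S8, and S8 is bonded to N5 and C4. The heterocycle of the reactant holds five ring atoms: two carbons, one oxygen, one nitrogen and one sulfur.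

As drawn, from left to right, this step is a loss of carbon dioxide from a 1,3,4-oxathiazol-2-one to a nitrile sulfide.

Two bonds of the ring break in this step: C1-O2 and S8-C4. C1-O2 joins the carbon bearing the aryl group to the ring oxygen, and S8-C4 joins the sulfur to the carbonyl carbon. These two bonds share no atom, so the ring comes apart into two fragments. One fragment holds C4, O2 and the carbonyl oxygen. It leaves as carbon dioxide, and C4-O2 rises to a double bond. The other fragment holds C1, N5 and S8 with the aryl group still on C1. It is the nitrile sulfide, an open chain of three atoms that ends at S8, and C1-N5 rises to a triple bond. The bond between nitrogen and sulfur stands on both sides of the arrow, and so does the bond that links C1 to the aryl group. Both phenyl rings come through the step as drawn, and no hydrogen moves. In the drawn product N5 carries a formal positive charge and S8 a formal negative charge, whereas the reactant is drawn with no formal charge on any atom. C1 goes from three neighbours to two, S8 and O2 each from two neighbours to one, and C4 goes from three neighbours to two, both of them oxygen.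

A bond's progress is the share made of its change in Wiberg bond order from end to end of the path; the energies, electronic, in the gas phase, at B3LYP-D3(BJ)/def2-SVP, count from the minimum at the reactant end of the path. 33.6 kcal/mol up to the saddle point, +8.4 kcal/mol from end to end of the path. At the saddle point C1-O2 measures 2.05 Å (bond order 0.27) and S8-C4 measures 2.19 Å (bond order 0.53). The 44 steps of its class, computed alike, have a median of 62% for how far the two breaking bonds have come at the saddle point, and eight of ten lie between 61% and 63%; here it is 62% on the mean: this step lies at that median. Of these steps the half with a reaction energy of +8.6 kcal/mol or under has its saddle points at a median of 62%, the other half at 62%: within a point of each other: in this class the two halves do not part; this step is of the less uphill half. Over 87 classes computed alike the classes' saddle points lie at a median of 27% in the most downhill third of the classes, by their median reaction energies (-107.9 kcal/mol to -31.5 kcal/mol), of 39% in the middle third and of 51% in the third at the uphill end (-9.5 kcal/mol to +39.7 kcal/mol); this step's class, at +8.6 kcal/mol, stands in the last third; for related steps textbooks know this direction, the more downhill the earlier the saddle point, as the Hammond postulate. In 100 of every 100 steps of this step's class the bond that stands in C1-O2's place is further along at the saddle point than the one in S8-C4's, in 0 the other way round; in 0 the two are level or no call can be made; in this step C1-O2 is the further along. On a next step of this step's class allow for one point to either side of the class's median: eight of ten or more of its steps lie within that. This step's barrier is better taken from ωB97M-V/def2-TZVP, which on the same geometries gives 41.2 kcal/mol. ωB97M-V/def2-TZVP also gives this step a reaction energy of +17.3 kcal/mol, though it may overshoot there. At ωB97M-V/def2-TZVP the median reaction energy for this step's class would be about +18 kcal/mol in place of +8.6 kcal/mol.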